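The groups on the reacting atoms can be read from the reaction as drawn, `Clc1ccc(/[CH:2]=[S+:7]/[O-:6])cc1.CC(=O)[C:5]#[CH:8]>>CC(=O)[C:5]1=[CH:8][C@H:2](c2ccc(Cl)cc2)[S:7][O:6]1`.

In `Clc1ccc(/[CH:2]=[S+:7]/[O-:6])cc1`, C2 carries one hydrogen and a para-chlorophenyl group, and a double bond joins it to S7. S7 bears the formal positive charge and is bonded to O6, which bears the formal negative charge. Across the double bond between C2 and S7, the para-chlorophenyl group is drawn trans to O6, which places the hydrogen of C2 cis to that oxygen. The chlorine stands on the aromatic ring, para to the ring carbon attached to C2.

The partner, `CC(=O)[C:5]#[CH:8]`, is methyl ethynyl ketone. A triple bond joins its two reacting carbons. C8 is the terminal carbon and carries one hydrogen, while C5 carries the acetyl group, attached through its carbonyl carbon.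

Two bonds form between the molecules. C2-C8 forms, joining the aryl-bearing carbon to the hydrogen-bearing end of the triple bond, and O6-C5 forms, joining the oxygen to the acetyl-bearing carbon. Within the partners, C2-S7 drops to a single bond and C8-C5 drops to a double bond. The O6-S7 bond is drawn single on both sides of the arrow.

The product is `CC(=O)[C:5]1=[CH:8][C@H:2](c2ccc(Cl)cc2)[S:7][O:6]1`, a ring of five atoms that runs from O6 to S7, C2, C8 and C5 and back to O6, with no formal charges. The para-chlorophenyl group stays on C2, which now also has single bonds to S7 and C8, keeps its hydrogen and is drawn as a stereocentre of one configuration. The acetyl group stays on C5, which is bonded to the ring oxygen and doubly bonded to C8, and C8 keeps its hydrogen. The carbonyl of the acetyl group and the chlorine are drawn unchanged.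

As drawn, this reaction is a 1,3-dipolar cycloaddition of a sulfine (a thiocarbonyl oxide) to an alkyne; a card of that class is counted over 44 such reactions that we have computed ourselves, each with a path that joins its two ends; all of them are computed here along the path that bonds the substituted carbon of the alkyne to the oxygen end of the dipole, and vary in the group trans to the oxygen on the thiocarbonyl S-oxide's hydrogen-bearing carbon and in the group on the triple bond; the same holds of this reaction, which is not one of them. A barrier counts from the separated molecules; all energies are electronic, at ωB97M-V/def2-TZVP//B3LYP-D3(BJ)/def2-SVP in the gas phase. From 15.9 kcal/mol to 20.4 kcal/mol run the middle eight tenths of the card's barriers; their median, 17.9 kcal/mol, is what the card estimates for this reaction. Tried on its own members, each left out in turn, the median of the others misses the calculated barrier by 1.3 kcal/mol on the mean; 75% of these estimates lie within two kcal/mol. Calculated, this reaction's barrier is 15.3 kcal/mol. This barrier lies under the lower end of the span in which eight of ten of the card's barriers lie. The estimate missed by 2.6 kcal/mol, too high; that is larger than the card's mean error of 1.3 kcal/mol. At the saddle point, C2-C8: between 2.06 Å and 2.24 Å in eight of ten of the card's reactions, 2.10 Å in their median, which is the estimate, 2.08 Å in the calculation, 0.02 Å apart; O6-C5: between 2.13 Å and 2.42 Å in eight of ten of the card's reactions, 2.36 Å in their median, which is the estimate, 2.30 Å in the calculation, 0.06 Å apart. O6-C5 is the longer of the two forming bonds in the card's estimate and in the calculation alike. By how far its bonds have changed, this is an early transition state.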